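Start with the bonds that form and break, and read them off the step itself, where a bridged bicyclic ketone meets an iridium hydride complex: `CN(c1ccccc1)[C@@]12CCC[C@@H](C1)C[C:7](=[O:6])C2.[IrH+:5]<-1<-2<-3<-45(<-[c]6([c]1(C)[c]2(C)[c-]4([c]63C)C)C)<-[NH2:3]CC[N:2]5S(=O)(C)=O>>CN(c1ccccc1)[C@@]12CCC[C@@H](C1)C[C@@H:7]([OH:6])C2.[Ir+:5]1<-2<-3<-4<-5(<-[c]6([c]5(C)[c-]4(C)[c]3(C)[c]26C)C)[NH:3]CC[N:2]1S(=O)(=O)C`. In the drawing C7-H5 and O6-H3 form while Ir5-H5 and N3-H3 break. Now give those labels a chemical meaning: H5 is the hydride on Ir5, H3 sits on N3, and O6 and C7 make up the carbonyl group of the ketone. The step is a transfer of two hydrogens, one from iridium and one from nitrogen, to a carbonyl group. You will be following these atoms through three located structures. A neural network potential named OrbMol v2 gave both energies and geometries.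

What sits on the metal? The ligands on Ir5 at the start include pentamethylcyclopentadienyl and a mesylated ethylenediamine. Look at the diamine: N3 and N2 are joined by an ethane bridge, and with Ir5 they close a five-membered ring. N2 carries the methylsulfonyl group, and N3 carries H3. And the ketone? It has two six-membered rings sharing a bridge, and one bridgehead carbon carries a nitrogen with a methyl and a phenyl group. C7 sits between two methylene groups. In the drawn end, C7 is a stereocentre bearing a hydroxyl group, and Ir5 holds N3 and N2 with no hydride on it.

Is the metal complex charged? The charges drawn on the metal and on its ring cancel, and the complex is neutral. Do the partners drift apart at either end? At the start and at the end the two molecules make up one complex.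

Follow the hydride first. In the reactant form Ir5-H5 is 1.59 Å, at the saddle point 1.85 Å. C7-H5 is 1.24 Å at the saddle point and 1.09 Å in the product form. At the saddle point the hydride lies nearer to carbon than to the metal but still bridges both, and the proton is on the move. And H3? N3-H3 moves from 1.02 Å in the reactant form to 1.18 Å in the transition state, and in the product form O6-H3 reads 0.98 Å. What about its partner at the transition state? The saddle-point length of O6-H3 is left out, as the method fixes it less well. Turn to the carbonyl group. O6-C7 is 1.22 Å in the reactant form, 1.33 Å at the transition state and 1.42 Å in the product form. On the metal, watch both nitrogens. Ir5-N3 comes to 2.09 Å in the transition structure, against 2.15 Å in the reactant form and 1.99 Å in the product form, and Ir5-N2 moves from 2.13 Å through 2.08 Å at the saddle to 2.00 Å. How do the travelling hydrogens sit between their partners? The angle Ir5-H5-C7 measures 152° in the transition structure, and the angle N3-H3-O6 is 164° at the saddle.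

Now for the energies. OrbMol v2 imitates ωB97M-V/def2-TZVPD; a small network trained at this level on like steps corrected the electronic energies. What does the climb cost you? Gas-phase electronic energy is meant, counted from the starting form. The path crosses a saddle point 21.6 kcal/mol above the start. The start is one located arrangement of the partners, in one conformer, which need not be the lowest. The step ends 7.0 kcal/mol above its start, which leaves a return barrier of 14.6 kcal/mol. Finally, a note for your own reckoning: zero-point energy is not part of the electronic energies, while a hydrogen moves in this step.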